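Take the reactant end of the path, the amine oxide `C=C(C[N+](C)(C)[O-])C(=O)CC`, with its reacting atoms labelled as `CCC(=O)[C:9](=[CH2:3])[CH2:8][N+:5](C)(C)[O-:7]`. Read it from the left: an ethyl ketone whose carbonyl carbon is joined to C9. C9 carries a terminal methylene, C3, through a double bond, and a second carbon, C8, through a single bond. C8 is joined to N5, which also holds two methyl groups and O7. N5 bears the formal positive charge and O7 the formal negative one, so the molecule is neutral overall, with both charges on neighbouring atoms.

The reaction as drawn is `CCC(=O)[C:9](=[CH2:3])[CH2:8][N+:5](C)(C)[O-:7]>>CCC(=O)[C:9]([CH2:3][O:7][N:5](C)C)=[CH2:8]`. As drawn, from left to right, this step is a [2,3]-Meisenheimer rearrangement of an allylic amine oxide. Now compare the two sides atom by atom. On the right, O7 is joined to C3 as well as to N5, N5 has lost its link to C8, and both formal charges are gone. As drawn, C3-O7 forms and C8-N5 breaks. In the same step C3-C9 drops to a single bond and C9-C8 rises to a double bond, so the methylene end of the product `[CH2:8]=[C:9]([CH2:3][O:7][N:5](C)C)C(=O)CC` is C8, where the reactant had C3. The ketone and the two methyl groups on N5 stay as drawn.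

Anyone planning to handle this amine oxide wants the height of the way over and the place of the crest. For what comes, unless the sentence names something else, read every energy as electronic energy at B3LYP-D3(BJ)/def2-SVP in the gas phase and every barrier as measured from the minimum at the reactant end of the path. Also, the charges are IAO charges and the bond orders are of Wiberg's kind, in the IAO basis. The path has a single stage.

Where does the transition state lie? The transition state is reached at 44% of the stretch of the path in which the bonds change. How high is it? The calculation finds a barrier that comes to 9.3 kcal/mol above the minimum at the reactant end of the path, in electronic energy at B3LYP-D3(BJ)/def2-SVP in the gas phase. Beside it stands a barrier that comes to 16.6 kcal/mol above the minimum at the reactant end of the path, in electronic energy at ωB97M-V/def2-TZVP//B3LYP-D3(BJ)/def2-SVP in the gas phase.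

At the crest, what separates C3 from O7 and C8 from N5, and what bond orders do those pairs hold? The point at 44% of the stretch of the path in which the bonds change has an electronic energy at B3LYP-D3(BJ)/def2-SVP in the gas phase of 9.3 kcal/mol above the minimum at the reactant end of the path, with 1.98 Å for C3-O7 (bond order 0.42), 1.96 Å for C8-N5 (0.49). How far have C3-O7 and C8-N5 moved in bond order at the transition state? At the transition state the two forming and breaking bonds stand, on average, at 43% of their change in bond order; under 40% counts as early and over 60% as late, so it is central; the per cent of the stretch measures something else, the place on the way.

For C3-O7 and C8-N5 again, the point at 98% of the stretch of the path in which the bonds change has an electronic energy at B3LYP-D3(BJ)/def2-SVP in the gas phase of 4.2 kcal/mol below the minimum at the reactant end of the path, with 1.47 Å for C3-O7 (bond order 0.90), 2.60 Å for C8-N5 (0.06). The point at 98% of that stretch is not the path's end: its energy stands 8.6 kcal/mol above the minimum at the product end of the path. The step carries a reaction energy of -12.8 kcal/mol between the minima at the two ends of the path, in electronic energy at B3LYP-D3(BJ)/def2-SVP in the gas phase.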